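`O=[S:8]1(=O)[CH2:1][CH:9]=[CH:7][C:5](c2ccccc2)=[CH:3][CH2:6]1`

What does the drawing show, before anyone argues about it? S8 carries two oxygens and sits in a seven-membered ring between two methylene carbons, C1 and C6. C1 is joined to C9, and C9 is double-bonded to C7. C6 is joined to C3, and C3 is double-bonded to C5. C5 carries the phenyl group and is joined to C7.

The reaction as drawn is `O=[S:8]1(=O)[CH2:1][CH:9]=[CH:7][C:5](c2ccccc2)=[CH:3][CH2:6]1>>O=[S:8]=O.c1ccc(/[C:5](=[CH:7]/[CH:9]=[CH2:1])[CH:3]=[CH2:6])cc1`. As drawn, from left to right, this step is a cheletropic loss of sulfur dioxide from a 2,7-dihydrothiepine 1,1-dioxide to a hexa-1,3,5-triene whose middle double bond is cis along the chain.

Two bonds break, C1-S8 and C6-S8. In the drawing C1-C9 rises to a double bond, C7-C5 rises to a double bond and C3-C6 rises to a double bond, while C9-C7 drops to a single bond and C5-C3 drops to a single bond.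

The forecaster reasoned that no intermediate was plausible and that sulfur dioxide would leave in one concerted event through one transition state. It reasoned that the phenyl group on C5 would control which carbon-sulfur bond loosens first. If C6-S8 stretched ahead, the density left at C6 should spread through C3 onto C5, where the phenyl ring could share it. If C1-S8 stretched first, the density should sit on C1, C7 and C3, with the phenyl in a position of small weight. The forecaster expected C6-S8 to break earlier, with C1-S8 following. The forecaster expected the loss of sulfur dioxide from this seven-membered ring to be easier than from a five-membered one, because a conjugated triene would be gained and the phenyl group would add further stabilisation. The forecaster judged that the transition state would be central, roughly midway along the path.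

Now the path itself. The level is B3LYP-D3(BJ)/def2-SVP in the gas phase and the energies are given in electronic energy, unless something else is named; a barrier is counted from the minimum at the reactant end of the path. By bond order is meant the Wiberg bond order in the IAO basis.

Where do C1-S8 and C6-S8 stand at the middle of the stretch? The calculation finds that at 50% of the stretch of the path in which the bonds change the electronic energy at B3LYP-D3(BJ)/def2-SVP in the gas phase is 19.9 kcal/mol above the minimum at the reactant end of the path, with C1-S8 at 2.21 Å (bond order 0.37), C6-S8 at 2.52 Å (0.20).

Where does the transition state lie? The transition state lies at 52% of the stretch of the path in which the bonds change. The blind forecast that the transition state would be central does not hold: judged by how far the bond changes have come at the transition state, 65% on average (under 40% early, over 60% late), the transition state is late; the per cent of the stretch says where it lies on the way, which is another measure.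

What of the sequence of C6-S8 and C1-S8? The blind forecast that C6-S8 would change before C1-S8 along the path has the numbers leaning in its favour: they put C6-S8 ahead, though not by enough on every measure for a firm call.

As for the profile, the forecast that the path would run in one stage holds: the path has a single stage.

How high is the barrier? The calculation gives a barrier of 37.3 kcal/mol in electronic energy above the minimum at the reactant end of the path at ωB97M-V/def2-TZVP//B3LYP-D3(BJ)/def2-SVP in the gas phase. The path's own energies come to a barrier of 20.0 kcal/mol in electronic energy above the minimum at the reactant end of the path at B3LYP-D3(BJ)/def2-SVP in the gas phase. The blind forecast of 29.0 kcal/mol for the barrier in electronic energy above the minimum at the reactant end of the path at B3LYP-D3(BJ)/def2-SVP in the gas phase lies 9.0 kcal/mol over the calculated value.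

Beyond the transition state, what remains of C1-S8 and C6-S8? In the calculation, at 75% of the stretch of the path in which the bonds change the electronic energy at B3LYP-D3(BJ)/def2-SVP in the gas phase is 17.8 kcal/mol above the minimum at the reactant end of the path, with C1-S8 at 2.52 Å (bond order 0.16), C6-S8 at 2.76 Å (0.07).

The point at 75% of that stretch is not the path's end: its energy stands 4.8 kcal/mol above the minimum at the product end of the path. For the whole step there is a reaction energy in electronic energy between the minima at the two ends of the path at B3LYP-D3(BJ)/def2-SVP in the gas phase that comes to 13.0 kcal/mol. On the same geometries the more reliable ωB97M-V/def2-TZVP gives this step a reaction energy of +24.1 kcal/mol.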